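`COC(=O)[N-:3][N+:8](C)=[CH2:5].C/[CH:4]=[CH:7]\C=O`

I start with what is drawn. N3 carries a methoxycarbonyl group and the formal negative charge. N8, its neighbour, carries a methyl group and the formal positive charge, and N8 is double-bonded to the methylene carbon C5. C5 carries two hydrogens. In the other molecule C7 and C4 share the double bond, drawn cis. C7 carries a formyl group, and C4 carries a methyl group. Each of these two carbons has one hydrogen. The step as drawn runs `COC(=O)[N-:3][N+:8](C)=[CH2:5].C/[CH:4]=[CH:7]\C=O>>COC(=O)[N:3]1[N:8](C)[CH2:5][C@@H:7](C=O)[C@H:4]1C`. The step drawn here, read from left to right, is a 1,3-dipolar cycloaddition of an azomethine imine to an alkene.

Now I read off the changes. Two bonds form, C5-C7 and N3-C4. So the methylene carbon C5 joins the formyl-bearing carbon C7, and the negatively charged N3 joins the methyl-bearing carbon C4. C5-N8 drops to a single bond. C7-C4 drops to a single bond. The formal charges on N3 and N8 are gone in the drawn product. N3 stays bonded to N8 on both sides of the arrow. The product has a five-membered ring. Its ring atoms run N3, N8, C5, C7, C4. The chain N3, N8, C5 brings three of them, and C4 and C7 bring two. C7 and C4 keep their groups and are stereocentres in the drawn product. N8 keeps its methyl group.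

In the calculation the transition state is endo, with the formyl group as the reference group, and s-cis. Before any number, I fix the terms. Here the level is B3LYP-D3(BJ)/def2-SVP in the gas phase, energies are told in electronic energy and a barrier is measured from the complex of the two partners, save where something else is named. Charges are IAO charges and bond orders are Wiberg bond orders in the IAO basis.

I keep my eyes on the gaps C5-C7 and N3-C4. 26% into the stretch of the path in which the bonds change, the electronic energy at B3LYP-D3(BJ)/def2-SVP in the gas phase stands at 7.6 kcal/mol above the complex of the two partners; C5-C7 is 2.66 Å long (bond order 0.09), N3-C4 is 2.36 Å long (0.16).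

Where does the transition state lie? The transition state is reached at 49% of the stretch of the path in which the bonds change.

How high is the barrier? The calculation finds a 10.8 kcal/mol barrier above the complex of the two partners, in electronic energy at B3LYP-D3(BJ)/def2-SVP in the gas phase. Beside it stands a 12.7 kcal/mol barrier above the complex of the two partners, in electronic energy at ωB97M-V/def2-TZVP//B3LYP-D3(BJ)/def2-SVP in the gas phase. The path runs in one stage.

Is this transition state early or late? Early or late is judged here by the bond orders: on average the two forming bonds have come 35% of their way at the transition state (early under 40%, late over 60%), which makes it early; the place on the way, in per cent of the stretch, is a second measure.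

Now I look at C5 and C7 once more, and at N3 and C4. 98% into the stretch of the path in which the bonds change, the electronic energy at B3LYP-D3(BJ)/def2-SVP in the gas phase stands at 20.6 kcal/mol below the complex of the two partners; C5-C7 is 1.64 Å long (bond order 0.90), N3-C4 is 1.54 Å long (0.91). At 98% of that stretch the path is not yet at its end: the energy there lies 9.8 kcal/mol above the minimum at the product end of the path. The calculation gives a reaction energy of -30.4 kcal/mol between the minima at the two ends of the path, in electronic energy at B3LYP-D3(BJ)/def2-SVP in the gas phase.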